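Before any number, what does the drawing itself settle? In the diene `Cl/[CH:3]=[CH:4]/[CH:9]=[CH2:6]` a chlorine stands on C3, at one end of the chain C3, C4, C9, C6, and C6 at the other end is a methylene end. In its partner `O=C[C:5](Cl)=[CH2:1]`, C5 carries both a chlorine and the formyl group, and C1 beside it is a methylene end.

Two bonds form, and there are two ways to pair these ends. In `Cl/[CH:3]=[CH:4]/[CH:9]=[CH2:6].O=C[C:5](Cl)=[CH2:1]>>O=C[C@@:5]1(Cl)[C@H:3](Cl)[CH:4]=[CH:9][CH2:6][CH2:1]1`, the ortho pairing, C6-C1 forms and C3-C5 forms, and the two carbons bearing chlorine end up next to each other in the ring. In `Cl/[CH:3]=[CH:4]/[CH:9]=[CH2:6].O=C[C:5](Cl)=[CH2:1]>>O=C[C@@:5]1(Cl)[CH2:6][CH:9]=[CH:4][C@@H:3](Cl)[CH2:1]1`, the meta pairing, C6-C5 forms and C3-C1 forms, and C1 stands between those two carbons. Either way a six-membered ring closes, C4-C9 rises to a double bond, and C6-C9, C4-C3 and C1-C5 each drop to a single bond.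

Each pairing then goes by two names, endo and exo, with the formyl group as the reference group: endo has it pointing towards the diene's two inner carbons, exo away from them. That makes four paths, with these products: exo ortho `O=C[C@]1(Cl)CCC=C[C@H]1Cl`, endo meta `O=C[C@@]1(Cl)CC=C[C@@H](Cl)C1`, endo ortho `O=C[C@@]1(Cl)CCC=C[C@H]1Cl`, exo meta `O=C[C@]1(Cl)CC=C[C@@H](Cl)C1`.

What has to be known? How far has each new bond come at each transition state, how high is each barrier, and do the pairings or the names keep the paths apart?

Bond orders can answer the opening question. The charges are IAO charges and the bond orders are of Wiberg's kind, in the IAO basis, at B3LYP-D3(BJ)/def2-SVP. Begin with the ortho bonds: C6-C1 has made 49% of its change in bond order at the transition state of the exo ortho path, and C3-C5 has made 16% of its change in bond order. The meta bonds come next: C6-C5 has made 23% of its change in bond order at the transition state of the endo meta path, and C3-C1 has made 46% of its change in bond order. Back to the ortho pairing, now by its other name: C6-C1 has made 49% of its change in bond order at the transition state of the endo ortho path, and C3-C5 has made 15% of its change in bond order. That leaves the remaining meta case: C6-C5 has made 24% of its change in bond order at the transition state of the exo meta path, and C3-C1 has made 46% of its change in bond order.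

How high does each of these structures stand? What follows is electronic energy at ωB97M-V/def2-TZVP on geometries from B3LYP-D3(BJ)/def2-SVP in the gas phase, with each barrier counted from the separated molecules, wherever nothing else is named. The calculation gives a barrier on the exo ortho path of 16.0 kcal/mol in electronic energy above the separated molecules at ωB97M-V/def2-TZVP//B3LYP-D3(BJ)/def2-SVP in the gas phase. Next comes a barrier on the endo meta path of 16.7 kcal/mol in electronic energy above the separated molecules at ωB97M-V/def2-TZVP//B3LYP-D3(BJ)/def2-SVP in the gas phase. Then there is a barrier on the endo ortho path of 15.1 kcal/mol in electronic energy above the separated molecules at ωB97M-V/def2-TZVP//B3LYP-D3(BJ)/def2-SVP in the gas phase. The fourth member shows a barrier on the exo meta path of 17.4 kcal/mol in electronic energy above the separated molecules at ωB97M-V/def2-TZVP//B3LYP-D3(BJ)/def2-SVP in the gas phase.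

Do the two names separate the ortho paths? The barrier in electronic energy above the separated molecules at ωB97M-V/def2-TZVP//B3LYP-D3(BJ)/def2-SVP in the gas phase of the exo ortho path and that of the endo ortho path lie 0.9 kcal/mol apart, which counts as about the same. The endo ortho path and the exo ortho path lie too close to name a winner. And the two meta paths? The barrier in electronic energy above the separated molecules at ωB97M-V/def2-TZVP//B3LYP-D3(BJ)/def2-SVP in the gas phase on the endo meta path, 16.7 kcal/mol, and that on the exo meta path, 17.4 kcal/mol, are about the same.

What about the pairings, with the same name on both sides? Going from the endo meta path to the endo ortho path lowers the barrier in electronic energy above the separated molecules at ωB97M-V/def2-TZVP//B3LYP-D3(BJ)/def2-SVP in the gas phase by 1.6 kcal/mol, from 16.7 kcal/mol to 15.1 kcal/mol. Across both pairing and name, going from the exo meta path to the endo ortho path lowers the barrier in electronic energy above the separated molecules at ωB97M-V/def2-TZVP//B3LYP-D3(BJ)/def2-SVP in the gas phase by 2.3 kcal/mol, from 17.4 kcal/mol to 15.1 kcal/mol. The four paths show a range of 2.3 kcal/mol between the lowest and the highest value of the barrier in electronic energy above the separated molecules at ωB97M-V/def2-TZVP//B3LYP-D3(BJ)/def2-SVP in the gas phase in the series.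

Where along the path do these structures stand? The transition state is early in all four paths. Which new bond has come further in each? For the ortho paths, C6-C1 is further along than C3-C5 at the transition state of the endo ortho path, and at the transition state of the exo ortho path, C3-C5 is less advanced than C6-C1. For the meta paths, at the transition state of the endo meta path, C3-C1 is further along than C6-C5, and C3-C1 is further along than C6-C5 at the transition state of the exo meta path.

C6-C1 and C3-C1 share the atom C1. What charge does that atom carry beside C5? The endo ortho structure shows a charge of -0.24 e on C1 at the transition state of the endo ortho path and a charge of -0.08 e on C5. The endo meta structure shows a charge of -0.25 e on C1 at the transition state of the endo meta path and a charge of -0.07 e on C5.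

What of the products themselves? In rising order of the reaction energy in electronic energy between the separate, relaxed molecules of the two sides at ωB97M-V/def2-TZVP//B3LYP-D3(BJ)/def2-SVP in the gas phase: the endo meta path, -48.6 kcal/mol, and the exo meta path, -48.6 kcal/mol, and the endo ortho path, -48.1 kcal/mol, about the same; the exo ortho path, -46.3 kcal/mol.

One check remains on the same four transition states, with the method that produced their geometries. The calculation there has a barrier on the exo ortho path of 7.9 kcal/mol in electronic energy above the separated molecules at B3LYP-D3(BJ)/def2-SVP in the gas phase. Beside it stands a barrier on the endo meta path of 9.5 kcal/mol in electronic energy above the separated molecules at B3LYP-D3(BJ)/def2-SVP in the gas phase. Next comes a barrier on the endo ortho path of 6.7 kcal/mol in electronic energy above the separated molecules at B3LYP-D3(BJ)/def2-SVP in the gas phase. The fourth member shows a barrier on the exo meta path of 10.5 kcal/mol in electronic energy above the separated molecules at B3LYP-D3(BJ)/def2-SVP in the gas phase.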